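`CS[B:1](SC)[CH2:7][C:4](C)=[O:5]>>CS[B:1](SC)[O:5][C:4](C)=[CH2:7]`

`CC(=O)O[B:1](OC(C)=O)[CH2:7][C:4](C)=[O:5]>>CC(=O)O[B:1](OC(C)=O)[O:5][C:4](C)=[CH2:7]`

Read from left to right, both reactions drawn here are of one class: each is a 1,3-shift of boron from carbon to oxygen in an alpha-boryl ketone.

What stays the same in both reactions is the reacting core: a ketone with C4 double-bonded to O5, a methyl group on C4, and the methylene carbon C7 linking C4 to the boron atom B1. In the methylthio member and the acetoxy member alike, the B1-O5 bond forms and the B1-C7 bond breaks. The C7-C4 bond rises to a double bond, and the C4-O5 bond drops to a single bond. The one group that is changed sits on B1. The methylthio member carries two methylthio groups, each bonded to B1 through its sulfur atom; the acetoxy member carries two acetoxy groups, each bonded to B1 through an oxygen atom. These groups thus sit directly on the atom that gains the bond to O5 and loses the bond to C7, and no bond within them changes as drawn. Each product keeps its two groups on B1, which now has O5 as its third neighbour. O5 is bonded to C4, and C4 bears the methyl group and a terminal methylene, C7.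

The geometries come from the gas phase for both media; at 1.0 kcal/mol or less a gap counts as too close to call; the zero of both barriers is the reactant at its lowest located minimum; the numbers compared are electronic energies at B3LYP-D3(BJ)/def2-SVP.

The methylthio member comes to a barrier of 27.7 kcal/mol in the gas phase, the acetoxy member to one of 15.4 kcal/mol; the acetoxy member's is the lower by 12.3 kcal/mol.

For the methylthio member the barrier in a conductor-like polarizable continuum model of toluene is 26.6 kcal/mol, for the acetoxy member it is 15.7 kcal/mol; the acetoxy member's is the lower by 10.9 kcal/mol.

The methylthio member's barrier moves by -1.1 kcal/mol from the gas phase to the conductor-like model of toluene, the acetoxy member's by +0.3 kcal/mol; the gap, the acetoxy member's barrier less the methylthio member's, goes from -12.3 kcal/mol to -10.9 kcal/mol: a move of 1.4 kcal/mol.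

Across 30 counted pairs of 35 reactions in this class, the sizes of the moves have these medians: 0.5 kcal/mol for a barrier, 0.3 kcal/mol for a gap; for eight of ten gaps the move is 0.8 kcal/mol or less; 23 of the pairs have a gap that is called in the gas phase: in the conductor-like model of toluene the order is kept in 22 of these, turned round in none and too close to call in 1; the class's count takes in this pair too.

Should a further pair of this class come up, carry the gap over from the gas phase to the conductor-like model of toluene unchanged and allow 0.8 kcal/mol, which covers eight cases of ten; the barriers themselves move somewhat further: 0.5 kcal/mol in the median against 0.3 kcal/mol, less than twice as far; how true the continuum model is lies outside these numbers.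

With 1.4 kcal/mol, the move of this pair's gap lies beyond the allowance of 0.8 kcal/mol; the pair's order holds: the acetoxy member has the lower barrier in the gas phase and in the conductor-like model of toluene.

How often such an estimate holds was counted on some computed cases of the class; for further cases it may hold less often.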